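`c1c2c(n([CH2:1][C:5]([N:6]([CH:2]3CCN(C)CC3)[CH3:3])=[O:4])c(-c3cocc3)c2C2CCCCC2)cc(c1)C(O)=O`

The methyl C3 and the piperidine carbon C2 sit on N6 in molecule A, `c1c2c(n([CH2:1][C:5]([N:6]([CH:2]3CCN(C)CC3)[CH3:3])=[O:4])c(-c3cocc3)c2C2CCCCC2)cc(c1)C(O)=O`, and on the other end of the C5-N6 bond lie the carbonyl oxygen O4 and the methylene C1. That methylene leads to the nitrogen of an indole, which carries a furan, a cyclohexyl group and a carboxylic acid. The piperidine has its own methyl on its ring nitrogen. In molecule B, `C1Cc2s[c:10](cc2CN1c1cccc(c1)-c1nc2c(cccc2)n1C)[C:11](=[O:12])[N:8]([CH3:9])[CH3:7]`, the methyls C7 and C9 sit on N8, and C11 holds the carbonyl oxygen O12 and the thiophene carbon C10. That thiophene is fused to a saturated ring whose nitrogen bears a benzene ring, and a methylated benzimidazole hangs from there.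

At the moving part, both carbonyl carbons hold an oxygen and a nitrogen, and both nitrogens hold a methyl. In each the step is a turn about the carbon-nitrogen bond of a tertiary amide. The neighbours are where the two part ways: C1 is a methylene where C10 belongs to an aromatic ring, and C2 is a ring carbon where C9 is a plain methyl. The structures and energies were obtained with OrbMol v2, a neural network potential.

Take molecule A first. C2 and C3 of molecule A trade places: C2 is on the side of O4 at the outset, C3 at the finish. At the outset C5-N6 of molecule A is 1.36 Å, at the top 1.43 Å, at the finish 1.36 Å. The group joined through C2-N6 of molecule A turns as well. The group joined through C5-C1 of molecule A turns as well. Counting starts at the first minimum, with gas-phase electronic energy. The path carries a barrier of 16.4 kcal/mol for molecule A. Each barrier comes from one starting conformer only. Counted from the start, the final form of molecule A is 1.7 kcal/mol higher. The potential approximates ωB97M-V/def2-TZVPD.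

Now turn to the thiophene amide. The side of O12 of molecule B is held by C7 at the outset and by C9 at the finish. The drawing makes C7 and C9 of molecule B equivalent: the two ends differ only in how the rest is folded. At the top C11-N8 of molecule B comes to 1.44 Å; it is 1.36 Å at the outset and 1.36 Å at the finish. C11-C10 of molecule B turns as well on the way. The calculation returns a climb of 9.7 kcal/mol to the saddle point for molecule B. The end minus the start of molecule B comes to 0.2 kcal/mol, and the two count as level. A single way over the top was computed per molecule, and others may exist.

Now set the two side by side. From molecule B to molecule A the barrier goes up by 6.7 kcal/mol. Beyond the neighbours already named, one molecule has an indole and a piperidine, the other a thiophene and a benzimidazole. These are different molecules, so a gap in barrier need not come from the axis alone.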